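Start with what is on the page: `COC(=O)C[N+:9](=[CH2:3])[O-:5].Clc1cccc([C:4]#[CH:1])c1>>COC(=O)C[N:9]1[CH2:3][CH:1]=[C:4](c2cccc(Cl)c2)[O:5]1`.

The forecaster mistook the unsubstituted carbon C3 for the nucleophilic end of the dipole, which in a nitrone is the oxygen. On that premise it expected C3 to seek the terminal alkyne carbon C1, the more electrophilic of the two alkyne carbons. The forecaster reasoned that the aryl ring on C4 could stabilize positive or radical character developing there, so C3-C1 should run ahead of O5-C4. The forecaster expected both new bonds to be long at the saddle point, and it expected O5-C4 to be the longer of the two. For the height of the barrier, the forecaster reasoned that the alkyne must bend and that the dipole must give up some of its delocalization. It judged that a strongly exothermic reaction would reach its transition state well before the new bonds were developed. The forecaster concluded that the alkyne would be only partly bent there and that the transition state would be early on the path.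

Each of those claims needs something to be tested against, and a sceptic begins by fixing what is actually being compared. What kind of step is this?

As drawn, from left to right, this step is a 1,3-dipolar cycloaddition of a nitrone to an alkyne.

Which atoms belong to which molecule? Partner A is `[CH2:3]=[N+:9]([O-:5])CC(=O)OC`, which bears C3, O5 and N9, and partner B is `[CH:1]#[C:4]c1cccc(Cl)c1`, which bears C1 and C4. The drawing itself settles several things. C3 is a methylene end joined to N9, and O5 is also joined to N9, which carries the side chain with the ester group. C1 is the terminal alkyne carbon, and C4 carries the aryl ring with its meta chlorine. C3 joins C1 and O5 joins C4, so a five-membered ring closes, C1-C4 drops from a triple to a double bond, and C3-N9 drops to a single bond.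

Does anything stand between the two ends of the path, such as an intermediate that would split the question in two? The path runs in one stage. Energies need their terms: the setting, unless another is named: electronic energy, ωB97M-V/def2-TZVP//B3LYP-D3(BJ)/def2-SVP, the gas phase, with a barrier measured from the complex of the two partners. How much does the whole step release? The calculation gives a reaction energy of -50.0 kcal/mol between the minima at the two ends of the path, in electronic energy at ωB97M-V/def2-TZVP//B3LYP-D3(BJ)/def2-SVP in the gas phase. That figure describes the two ends alone, and the pass between them is another question. How high is it? The climb comes out as a 15.3 kcal/mol barrier above the complex of the two partners, in electronic energy at ωB97M-V/def2-TZVP//B3LYP-D3(BJ)/def2-SVP in the gas phase. The blind forecast of 16.0 kcal/mol for the barrier in electronic energy above the complex of the two partners at ωB97M-V/def2-TZVP//B3LYP-D3(BJ)/def2-SVP in the gas phase proved 0.7 kcal/mol too high, which counts as a hit.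

Next come the distances. What does the saddle point look like at the carbon-carbon contact? The optimised structure has C3-C1 measuring 2.16 Å at the transition state, and the forecast of 2.20 Å for C3-C1 proved 0.04 Å too long, which counts as a hit. For comparison there is C3-C1 measuring 1.51 Å at the product end of the path. What about the carbon-oxygen contact? Here the structure has O5-C4 measuring 2.28 Å at the transition state, and the forecast of 2.35 Å for O5-C4 proved 0.07 Å too long, which counts as a hit. Beside it stands O5-C4 measuring 1.37 Å at the product end of the path.

Which way could electrons pass between the two molecules? The frontier levels of one pairing are the HOMO of partner A at -6.1 eV at B3LYP-D3(BJ)/def2-SVP and the LUMO of partner B at -1.4 eV at B3LYP-D3(BJ)/def2-SVP. Those of the opposite pairing are the HOMO of partner B at -6.7 eV at B3LYP-D3(BJ)/def2-SVP and the LUMO of partner A at -0.7 eV at B3LYP-D3(BJ)/def2-SVP. The gap from the HOMO of partner A to the LUMO of partner B at B3LYP-D3(BJ)/def2-SVP, 4.7 eV, is smaller than the gap from the HOMO of partner B to the LUMO of partner A at B3LYP-D3(BJ)/def2-SVP, 6.0 eV. What of the charge at the saddle point? Charges are IAO charges and bond orders are Wiberg bond orders in the IAO basis, at B3LYP-D3(BJ)/def2-SVP. On that count, partner A has given up 0.04 e of charge at the transition state, and partner B has taken up 0.04 e of charge at the transition state.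

Distances leave open how much bonding exists at the saddle point, and that is the last thing to pin down. What do the new contacts carry? The calculation has C3-C1 with a bond order of 0.35 at the transition state and O5-C4 with a bond order of 0.24. And the bonds of the two starting frameworks? There the structure shows C3-N9 with a bond order of 1.39, C1-C4 with a bond order of 2.47 and N9-O5 with a bond order of 1.25.

How far along the path does this place the saddle point? C3-C1 has made 35% of its change in bond order, and O5-C4 has made 23% of its change in bond order. On average the two forming bonds stand at 29% of their change in bond order, with a synchronicity of 0.80 at the transition state. The blind forecast that the transition state would be early holds: the saddle point is early.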